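`c1cc[c:2]([N+:3]#[C-:5])c(-c2ccoc2)c1`

Right, the drawing first. I see a benzene ring, six carbons, with two neighbouring substituents. On C2 sits an isocyano group. C2 is bonded to N3, N3 is joined to C5 by a triple bond, and C5 is the terminal atom of the group. N3 carries a formal plus charge and C5 a formal minus charge. The ring carbon next to C2 holds a furan ring, five atoms, four carbons and one oxygen. That furan ring is attached through a carbon that has no bond to its oxygen.

Now the whole reaction as drawn: `c1cc[c:2]([N+:3]#[C-:5])c(-c2ccoc2)c1>>c1cc[c:2]([C:5]#[N:3])c(-c2ccoc2)c1`.

I read the right-hand side the same way. C2 is now bonded to C5, C5 is joined to N3 by a triple bond, and N3 is the terminal atom. The formal charges are gone. The furan ring stands on the same ring carbon as before, and its bonds are drawn the same on both sides. No hydrogen moves. Nothing enters from outside and nothing leaves: one molecule goes in, one comes out, with the same atoms.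

As drawn, from left to right, this step is a rearrangement of an isocyanide to a nitrile.

I count the changes. C2-C5 forms. C2-N3 breaks. That makes one bond formed and one bond broken, both at C2. The two-atom group stays in one piece as drawn, with its triple bond on both sides. Only the atom that holds on to C2 is swapped: N3 goes out, C5 comes in.

That leaves me with my questions. How high is the climb? Where on the path does the transition state lie? Do the two bonds change together or one after the other? And how do the two ends of the path compare in energy? I commit to no answer. I follow the path instead.

I fix my terms now. Energies are given in electronic energy at B3LYP-D3(BJ)/def2-SVP in the gas phase, unless something else is named, and a barrier is counted from the minimum at the reactant end of the path. By bond order is meant the Wiberg bond order in the IAO basis, by charge the IAO charge.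

I start on the climb. My eyes stay on C2 and the two atoms around it, C5 and N3. 26% into the stretch of the path in which the bonds change, the electronic energy at B3LYP-D3(BJ)/def2-SVP in the gas phase stands at 32.0 kcal/mol above the minimum at the reactant end of the path; C2-C5 is 2.02 Å long (bond order 0.21), C2-N3 is 1.49 Å long (0.85).

Next I look for the summit. Where is it?

The transition state comes at 64% of the stretch of the path in which the bonds change. Judged by how far the bond changes have come, the transition state is late.

How high is it, then? The climb comes out as a 41.2 kcal/mol barrier in electronic energy above the minimum at the reactant end of the path at B3LYP-D3(BJ)/def2-SVP in the gas phase, with a 36.3 kcal/mol barrier in electronic energy above the minimum at the reactant end of the path at ωB97M-V/def2-TZVP//B3LYP-D3(BJ)/def2-SVP in the gas phase beside it.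

Now the sequence of the two bonds. Is there a stop on the way, or one continuous change? Along the path the bonds change in one stage. I take each bond on its own. C2-C5 is half changed at 53% of the stretch of the path in which the bonds change, and C2-N3 is half changed at 57% of that stretch.

I go on past the summit and return to the same two distances at C2. 74% into the stretch of the path in which the bonds change, the electronic energy at B3LYP-D3(BJ)/def2-SVP in the gas phase stands at 39.3 kcal/mol above the minimum at the reactant end of the path; C2-C5 is 1.58 Å long (bond order 0.82), C2-N3 is 1.93 Å long (0.28). At 74% of that stretch the path is not yet at its end: the energy there lies 58.8 kcal/mol above the minimum at the product end of the path. The step as a whole carries a -19.5 kcal/mol reaction energy in electronic energy between the minima at the two ends of the path at B3LYP-D3(BJ)/def2-SVP in the gas phase.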